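Question: what does "the barrier" mean for the addition of `C#[N+][NH-]` to `C=CC1CC1`, and which numbers can be quoted for it?

Start with the structures as drawn. In `[CH:7]#[N+:5][NH-:4]` the terminal carbon C7 carries one hydrogen, the central nitrogen N5 bears the formal positive charge, and N4 bears one hydrogen and the formal negative charge. In `C1CC1[CH:6]=[CH2:8]` the alkene carbon C6 carries a cyclopropyl group, while C8 is an unsubstituted methylene end. C7-C8 forms and N4-C6 forms, and the product is `C1=NN[C@@H](C2CC2)C1`. The reacting atoms make a ring of five atoms at the transition state.

The forecaster reasoned that the cyclopropyl group would leave the alkene close to a plain alkyl-substituted one. It reasoned that the dipole should be a reactive one, and that the substituent might add some distortion cost to the climb. For the reaction energy the forecaster argued that two sigma bonds would replace two pi bonds. It thought the dipole would give up its charge-separated character, and that the new ring should cost nothing extra.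

The convention comes next: what follows is electronic energy at ωB97M-V/def2-TZVP on geometries from B3LYP-D3(BJ)/def2-SVP in the gas phase wherever nothing else is named, with each barrier counted from the separated molecules. The saddle point then stands as an 8.2 kcal/mol barrier in electronic energy above the separated molecules at ωB97M-V/def2-TZVP//B3LYP-D3(BJ)/def2-SVP in the gas phase. On this climb, the blind forecast of 12.0 kcal/mol for the barrier in electronic energy above the separated molecules at ωB97M-V/def2-TZVP//B3LYP-D3(BJ)/def2-SVP in the gas phase was 3.8 kcal/mol too high. The product side shows a reaction energy in electronic energy between the separate, relaxed molecules of the two sides at ωB97M-V/def2-TZVP//B3LYP-D3(BJ)/def2-SVP in the gas phase that comes to -68.6 kcal/mol. The blind forecast of -55.0 kcal/mol for the reaction energy in electronic energy between the separate, relaxed molecules of the two sides at ωB97M-V/def2-TZVP//B3LYP-D3(BJ)/def2-SVP in the gas phase was 13.6 kcal/mol too high.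

Now the kind of energy. With the vibrations included, going from electronic energy to electronic energy with zero-point energy at B3LYP-D3(BJ)/def2-SVP in the gas phase raises the barrier, counted from the separated molecules, by 1.3 kcal/mol. The enthalpy of activation is the difference in heat content between the saddle point and the chosen starting point, thermal energy included. For this system, going from electronic energy to enthalpy at B3LYP-D3(BJ)/def2-SVP in the gas phase moves the barrier, counted from the separated molecules, by 0.7 kcal/mol, which counts as about the same. The next kind is free energy: going from electronic energy to free energy (harmonic, 1 atm) at B3LYP-D3(BJ)/def2-SVP in the gas phase raises the barrier, counted from the separated molecules, by 12.4 kcal/mol. With the low modes treated differently, going from electronic energy to free energy (low modes after Grimme, 1 atm) at B3LYP-D3(BJ)/def2-SVP in the gas phase raises the barrier, counted from the separated molecules, by 12.9 kcal/mol. Changing the standard state as well leaves a 19.2 kcal/mol barrier in free energy (low modes after Grimme, 1 M) above the separated molecules at ωB97M-V/def2-TZVP//B3LYP-D3(BJ)/def2-SVP in the gas phase.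

Finally the starting point of the count. The two partners can meet in a complex, and from that zero the calculation finds a 12.5 kcal/mol barrier in electronic energy above the complex of the two partners at ωB97M-V/def2-TZVP//B3LYP-D3(BJ)/def2-SVP in the gas phase. At the level of the geometries, counted from the complex of the two partners the barrier in electronic energy at B3LYP-D3(BJ)/def2-SVP in the gas phase is 5.9 kcal/mol higher than counted from the separated molecules. The depth of the complex is no sharp number here: in a double-zeta basis close partners borrow each other's basis functions, and that lowers both the complex and the transition state by a few kcal/mol against the separated molecules.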